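The five-membered cyclic nitrone `[O-:2][N+:8]1=[CH:6]CCC1` carries its oxygen O2 on the ring nitrogen N8, which bears the formal positive charge, and N8 is double-bonded to the ring carbon C6, which holds one hydrogen. The alkyne `[CH:3]#[C:7]Cc1ccccn1` has the terminal carbon C3 and the internal carbon C7. A methylene group links C7 to a pyridine ring, at the ring carbon next to the pyridine nitrogen. The step as drawn is `C1C[N+:8]([O-:2])=[CH:6]C1.c1ccc(C[C:7]#[CH:3])nc1>>c1ccc(C[C:7]2=[CH:3][C@@H:6]3CCC[N:8]3[O:2]2)nc1`. The step drawn here, read from left to right, is a 1,3-dipolar cycloaddition of a nitrone to an alkyne. C6-C3 and O2-C7 form, C3-C7 drops to a double bond, and C6-N8 drops to a single bond. The reacting atoms form a ring of five atoms at the transition state.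

The forecaster reasoned that the pyridylmethyl group would neither activate nor deactivate the alkyne because it was not conjugated with the triple bond. It reasoned that the activation should suffer somewhat because two bonds must form at once to a linear substrate with high-lying orbitals. The forecaster expected a strongly exothermic step because one pi bond of the alkyne and the nitrone pi system would be traded for two new single bonds.

What follows is electronic energy at ωB97M-V/def2-TZVP on geometries from B3LYP-D3(BJ)/def2-SVP in the gas phase, with each barrier counted from the separated molecules, wherever nothing else is named. The climb to the saddle point comes out as a 12.0 kcal/mol barrier in electronic energy above the separated molecules at ωB97M-V/def2-TZVP//B3LYP-D3(BJ)/def2-SVP in the gas phase. The blind forecast of 14.0 kcal/mol for the barrier in electronic energy above the separated molecules at ωB97M-V/def2-TZVP//B3LYP-D3(BJ)/def2-SVP in the gas phase proved 2.0 kcal/mol too high, which counts as a hit.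

The same saddle point can be quoted in other kinds of energy. Zero-point energy comes next, with a 13.2 kcal/mol barrier in electronic energy with zero-point energy above the separated molecules at ωB97M-V/def2-TZVP//B3LYP-D3(BJ)/def2-SVP in the gas phase. Enthalpy then has a 12.7 kcal/mol barrier in enthalpy above the separated molecules at ωB97M-V/def2-TZVP//B3LYP-D3(BJ)/def2-SVP in the gas phase. Free energy brings a 26.0 kcal/mol barrier in free energy (harmonic, 1 atm) above the separated molecules at ωB97M-V/def2-TZVP//B3LYP-D3(BJ)/def2-SVP in the gas phase. The treatment of low modes after Grimme places each vibration's entropy between that of a harmonic oscillator and that of a free rotor, closer to the rotor the softer the vibration, while zero-point energy and enthalpy stay harmonic. That treatment gives a 26.8 kcal/mol barrier in free energy (low modes after Grimme, 1 atm) above the separated molecules at ωB97M-V/def2-TZVP//B3LYP-D3(BJ)/def2-SVP in the gas phase. The last choice is the standard state, which brings a 24.1 kcal/mol barrier in free energy (harmonic, 1 M) above the separated molecules at ωB97M-V/def2-TZVP//B3LYP-D3(BJ)/def2-SVP in the gas phase. The low-mode treatment at that standard state gives a 24.9 kcal/mol barrier in free energy (low modes after Grimme, 1 M) above the separated molecules at ωB97M-V/def2-TZVP//B3LYP-D3(BJ)/def2-SVP in the gas phase.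

All these barriers start from the separated molecules. The minimum at the reactant end of the path is the complex of the two partners, a second starting point. Counting from it gives a 20.0 kcal/mol barrier in electronic energy above the complex of the two partners at ωB97M-V/def2-TZVP//B3LYP-D3(BJ)/def2-SVP in the gas phase. The free-energy count from the same minimum gives a 21.6 kcal/mol barrier in free energy (harmonic, 1 atm) above the complex of the two partners at ωB97M-V/def2-TZVP//B3LYP-D3(BJ)/def2-SVP in the gas phase.

The step leads on to the bicyclic product `C1=C(Cc2ccccn2)ON2CCC[C@@H]12`. The path has a reaction energy of -42.7 kcal/mol in electronic energy between the minima at the two ends of the path at ωB97M-V/def2-TZVP//B3LYP-D3(BJ)/def2-SVP in the gas phase. The geometry calculation has a reaction energy of -39.0 kcal/mol in electronic energy between the minima at the two ends of the path at B3LYP-D3(BJ)/def2-SVP in the gas phase. The step has a reaction energy of -51.3 kcal/mol in electronic energy between the separate, relaxed molecules of the two sides at ωB97M-V/def2-TZVP//B3LYP-D3(BJ)/def2-SVP in the gas phase. The blind forecast of -38.0 kcal/mol for the reaction energy in electronic energy between the separate, relaxed molecules of the two sides at ωB97M-V/def2-TZVP//B3LYP-D3(BJ)/def2-SVP in the gas phase proved 13.3 kcal/mol too high.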